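`O=[CH:9][NH:4]C[NH2:6].O=[C:7]=[NH:2]`

Notes to self on this step. The ring of reacting atoms has six members: H6, N6, C9, N4, C7, N2. The reactants are `O=[CH:9][NH:4]C[NH2:6]` and `O=[C:7]=[NH:2]`, the product is `O=[C:7]([NH2:2])[NH:4]C[NH:6][CH:9]=O`.

Reading the drawings. In the reactant, the formyl carbon C9 sits on N4, and N6 is the amine nitrogen that carries H6; one methylene group joins N4 and N6. In the product the formyl group stands on N6, N4 is bonded to C7 of the other partner, and the former H6 is on N2. So three bonds form (N6-C9 forms, N4-C7 forms, N2-H6 forms) and two break (N4-C9 breaks, N6-H6 breaks). C7 carries an oxygen on both sides of the equation, and so does C9.

Questions I want answered. How far apart are the atoms of each changing bond at the saddle point? Does the formyl shift between the nitrogens stand at the same share of change as the hydrogen shift? How high is the barrier?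

The RGD1 data set gives the saddle point and the energies: electronic energies at B3LYP-D3/TZVP in the gas phase, each side as the set optimised it, each molecule on its own. Ours, on the set's geometries, are the bond orders (Wiberg, IAO basis) and the IAO charges, at B3LYP-D3(BJ)/def2-SVP. The set assigned the saddle point to this reaction with a trained classifier, and it reports no path followed from it at a DFT level.

Geometry to begin with: the optimised saddle point has lengths of 1.80 Å for N6-C9 and 1.54 Å for N4-C7 and 1.89 Å for N2-H6 and 1.88 Å for N4-C9 and 1.04 Å for N6-H6 at the transition state. Now the bond orders around C9, the carbon held by two nitrogens: the analysis shows an N6-C9 bond order of 0.55 and an N4-C9 bond order of 0.48. On how much of its change each has made: N6-C9 stands at 45% of its change in bond order, and N4-C9 stands at 61% of its change in bond order. For the bond to the second partner, N4-C7 stands at 72% of its change in bond order. Then the hydrogen: N6-H6 stands at 17% of its change in bond order, and N2-H6 stands at 13% of its change in bond order. Heavy atoms against hydrogen: at the transition state, N4-C7 is further along than N2-H6, and at the transition state, N4-C9 is further along than N6-H6. Within the formyl shift itself, at the transition state, N6-C9 is less advanced than N4-C9. As a measure of how evenly the changes are spread, I note a synchronicity of 0.68 at the transition state. On where this picture sits between the two sides: the saddle point is central.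

Energies. The calculation gives a 43.8 kcal/mol barrier above the separate reactants. The two sides compare with a reaction energy of -24.2 kcal/mol. For the back reaction that leaves a 68.0 kcal/mol reverse barrier above the product.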